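I start with the drawn structures. The first molecule is `Cl[c:5]1[cH:9][cH:2][cH:7]o1`, a five-membered ring with one oxygen. C5 carries the chlorine and is bonded to the ring oxygen. C7 is bonded to that oxygen too, and it carries a hydrogen. C9 and C2 lie between them, each with a hydrogen.

The second molecule is `O=C1[CH:8]=[CH:4]C(=O)C(Cl)=C1`, a six-membered ring with two carbonyl groups. C4 and C8 are joined by a double bond. Each carries a hydrogen, and each is bonded to a carbonyl carbon. The chlorine of this ring is on the other double bond, which stays as drawn.

Now the product, `O=C1C(Cl)=CC(=O)[C@H:8]2[C@@H:4]1[C@H:7]1[CH:2]=[CH:9][C@:5]2(Cl)O1`. C5-C8 forms. C7-C4 forms. C9-C2 rises to a double bond. C5-C9 drops to a single bond, C2-C7 drops to a single bond, and C8-C4 drops to a single bond. The reacting atoms make a ring of six atoms at the transition state, and its shape is endo.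

How high is this saddle point? And does one number answer that, or does the answer depend on the kind of energy I ask for?

I fix the convention before anything else: the level is ωB97M-V/def2-TZVP//B3LYP-D3(BJ)/def2-SVP in the gas phase and the energies are given in electronic energy, unless something else is named; a barrier is counted from the separated molecules.

For the bare climb the calculation finds a barrier of 13.6 kcal/mol in electronic energy above the separated molecules at ωB97M-V/def2-TZVP//B3LYP-D3(BJ)/def2-SVP in the gas phase.

The next kind of energy gives me a barrier of 14.4 kcal/mol in electronic energy with zero-point energy above the separated molecules at ωB97M-V/def2-TZVP//B3LYP-D3(BJ)/def2-SVP in the gas phase. Zero-point energy is the vibrational energy that a molecule keeps even in its lowest vibrational state.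

Then enthalpy: going from electronic energy to enthalpy at B3LYP-D3(BJ)/def2-SVP in the gas phase moves the barrier, counted from the separated molecules, by 0.4 kcal/mol, which counts as about the same.

Then free energy. Here going from electronic energy to free energy (harmonic, 1 atm) at B3LYP-D3(BJ)/def2-SVP in the gas phase raises the barrier, counted from the separated molecules, by 14.4 kcal/mol. The computed value is a barrier of 28.0 kcal/mol in free energy (harmonic, 1 atm) above the separated molecules at ωB97M-V/def2-TZVP//B3LYP-D3(BJ)/def2-SVP in the gas phase.

What does the treatment of the low modes do? The same saddle point now shows a barrier of 28.7 kcal/mol in free energy (low modes after Grimme, 1 atm) above the separated molecules at ωB97M-V/def2-TZVP//B3LYP-D3(BJ)/def2-SVP in the gas phase.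

What does the standard state do? With the harmonic treatment, the result is a barrier of 26.1 kcal/mol in free energy (harmonic, 1 M) above the separated molecules at ωB97M-V/def2-TZVP//B3LYP-D3(BJ)/def2-SVP in the gas phase.

I combine the two choices, and the calculation yields a barrier of 26.8 kcal/mol in free energy (low modes after Grimme, 1 M) above the separated molecules at ωB97M-V/def2-TZVP//B3LYP-D3(BJ)/def2-SVP in the gas phase.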